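`F[C@H:5]([O:7][CH:1]=[CH2:8])[CH:2]=[CH2:4]`

One bond has to be made and one has to be broken: C8-C4 forms between the two methylene ends, and O7-C5 breaks at the carbon that bears fluorine. The drawn structures show the other four changes. C1-O7 rises to a double bond, C5-C2 rises to a double bond, C8-C1 drops to a single bond, and C2-C4 drops to a single bond. The reactant `F[C@H:5]([O:7][CH:1]=[CH2:8])[CH:2]=[CH2:4]` thereby becomes the aldehyde `F/[CH:5]=[CH:2]/[CH2:4][CH2:8][CH:1]=[O:7]`. The reacting atoms form a ring of six atoms at the transition state, in the boat shape.

How high does this saddle point stand? A convention is needed for that: barriers are counted from the reactant at its lowest located minimum; unless something else is named they are given in electronic energy, in the gas phase, at ωB97M-V/def2-TZVP//B3LYP-D3(BJ)/def2-SVP. The calculation finds a barrier in electronic energy above the reactant at its lowest located minimum at ωB97M-V/def2-TZVP//B3LYP-D3(BJ)/def2-SVP in the gas phase that comes to 41.0 kcal/mol.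

What does the zero-point energy do to it? With that term included, the result is a barrier in electronic energy with zero-point energy above the reactant at its lowest located minimum at ωB97M-V/def2-TZVP//B3LYP-D3(BJ)/def2-SVP in the gas phase that comes to 39.9 kcal/mol.

What comes with the thermal terms? The next kind of energy shows a barrier in enthalpy above the reactant at its lowest located minimum at ωB97M-V/def2-TZVP//B3LYP-D3(BJ)/def2-SVP in the gas phase that comes to 39.4 kcal/mol.

And the free energy? Here the computed value is a barrier in free energy (harmonic, 1 atm) above the reactant at its lowest located minimum at ωB97M-V/def2-TZVP//B3LYP-D3(BJ)/def2-SVP in the gas phase that comes to 41.0 kcal/mol.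

Does the treatment of the low modes matter? Handled in the other way, they lead to a barrier in free energy (low modes after Grimme, 1 atm) above the reactant at its lowest located minimum at ωB97M-V/def2-TZVP//B3LYP-D3(BJ)/def2-SVP in the gas phase that comes to 40.6 kcal/mol.

Which concentration does a free energy refer to? The standard state of a free energy for dissolved species is a fixed reference concentration of one mole per litre for every species, in place of the reference pressure used for a gas. For this step, with one molecule on each side, going from electronic energy to free energy (harmonic, 1 M) at B3LYP-D3(BJ)/def2-SVP in the gas phase moves the barrier, counted from the reactant at its lowest located minimum, by 0.0 kcal/mol, which counts as about the same.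

What do other levels make of the same geometries? Side by side, on the geometries optimised at B3LYP-D3(BJ)/def2-SVP, the saddle point's and those of the minima on both sides, the barrier in electronic energy above the reactant at its lowest located minimum in the gas phase comes to 34.2 kcal/mol at B3LYP-D3(BJ)/def2-SVP, 35.7 kcal/mol at B3LYP/6-31G(d), 32.9 kcal/mol at B3LYP-D3(BJ)/def2-TZVP, 41.1 kcal/mol at ωB97X-D/def2-SVP and 41.0 kcal/mol at ωB97M-V/def2-TZVP. Each of them can be set against the level of the geometry itself. For the plain functional with the older basis, in electronic energy in the gas phase, the change from B3LYP-D3(BJ)/def2-SVP to B3LYP/6-31G(d)//B3LYP-D3(BJ)/def2-SVP raises the barrier, counted from the reactant at its lowest located minimum, by 1.6 kcal/mol. With the other basis set, in electronic energy in the gas phase, the change from B3LYP-D3(BJ)/def2-SVP to B3LYP-D3(BJ)/def2-TZVP//B3LYP-D3(BJ)/def2-SVP lowers the barrier, counted from the reactant at its lowest located minimum, by 1.2 kcal/mol. With the other functional, in electronic energy in the gas phase, the change from B3LYP-D3(BJ)/def2-SVP to ωB97X-D/def2-SVP//B3LYP-D3(BJ)/def2-SVP raises the barrier, counted from the reactant at its lowest located minimum, by 6.9 kcal/mol.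

What does a surrounding medium do to the barrier? For the first continuum, going from the gas phase to a conductor-like polarizable continuum model of toluene at B3LYP-D3(BJ)/def2-SVP, in electronic energy, moves the barrier, counted from the reactant at its lowest located minimum, by 0.6 kcal/mol, which counts as about the same. For the second model of the same solvent, going from the gas phase to the SMD (solvation model based on density) continuum model of toluene at B3LYP-D3(BJ)/def2-SVP, in electronic energy, moves the barrier, counted from the reactant at its lowest located minimum, by 0.8 kcal/mol, which counts as about the same. For the other solvent, going from the gas phase to a conductor-like polarizable continuum model of acetonitrile at B3LYP-D3(BJ)/def2-SVP, in electronic energy, lowers the barrier, counted from the reactant at its lowest located minimum, by 1.1 kcal/mol.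

Which single figure carries both the treatment of low modes and the reference concentration? For this saddle point it is a barrier in free energy (low modes after Grimme, 1 M) above the reactant at its lowest located minimum at ωB97M-V/def2-TZVP//B3LYP-D3(BJ)/def2-SVP in the gas phase that comes to 40.6 kcal/mol.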